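`C[CH:7]([C:1](=O)O)[CH2:2][O:9]O`

Student: When one step is computed at two levels of theory on the same geometries, how far apart do its barriers lie, and what should I allow for on a next step of its kind?

Tutor: Start with the drawing, where C7 carries a methyl group, one hydrogen and the carboxylic acid carbon C1, and its neighbour, the methylene carbon C2, carries a hydroperoxy group through O9: `C[CH:7]([C:1](=O)O)[CH2:2][O:9]O>>C[CH:7]=[CH2:2].O=[C:1](O)[O:9]O`. The steps of one class all share one pattern of changing bonds between the same elements; in this step a carbon-oxygen bond forms, a carbon-carbon bond breaks, a carbon-oxygen bond breaks and a carbon-carbon single bond becomes a double bond; the members are steps that start from one molecule, taken from two public data sets and computed anew. The sorting looks at the changing bonds and at which of them share an atom, at nothing beyond in the molecule; the members hold up to 10 non-hydrogen atoms.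

The reactant is a single molecule. C1 bears a carbonyl oxygen and a hydroxyl group, and its one link to the carbon chain runs to C7. O9 is the peroxide oxygen with C2 on one side and the hydroxyl oxygen on the other. Along the chain, C7 and C2 stand between C1 and O9. In this step the new bond C1-O9 forms, C7-C1 breaks, C2-O9 breaks, and C7-C2 rises to a double bond. At the saddle point C1, C7, C2 and O9 form a ring of four atoms. Two molecules result: propene, `[CH2:2]=[CH:7]C`, and `O=[C:1](O)[O:9]O`, in which C1 bears the peroxide through O9 in place of C7.

Geometries from B3LYP-D3(BJ)/def2-SVP; on them electronic energies in the gas phase, barriers from the minimum at the reactant end of the path. From M06-2X/def2-TZVP to ωB97M-V/def2-TZVP this step's barrier goes from 69.5 kcal/mol to 67.4 kcal/mol: by -2.1 kcal/mol. The 343 steps of its class computed alike show -2.2 kcal/mol in the median for that change, eight of ten between -3.1 kcal/mol and -0.5 kcal/mol: this step lies inside that span. The barrier at ωB97M-V/def2-TZVP of a next step computed alike is estimated by its barrier at M06-2X/def2-TZVP with the class's median added, give or take 1.7 kcal/mol: eight of ten or more of the counted steps lay inside. With nothing added this step's barriers at M06-2X/def2-TZVP and at ωB97M-V/def2-TZVP lie 2.1 kcal/mol apart; the class's median added gives a sum of 67.3 kcal/mol, 0.1 kcal/mol away: within the allowance. This step is itself among the 343 steps counted.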